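The reactant `CCO/[CH:7]=[CH:3]/[CH2:8][O:9][C:1](C)=[CH2:2]` holds a chain of six atoms that runs C2, C1, O9, C8, C3, C7. C1 bears a methyl group and is joined by a double bond to the terminal methylene carbon C2. O9 links C1 to C8, a methylene carbon. C8 stands next to the alkene carbon C3, and C3 is joined by a double bond to C7. C7 bears the ethoxy group. The two ends of the chain, C2 and C7, are both alkene carbons, so a new bond between them closes a ring, and the reaction is a Claisen rearrangement. C2-C7 forms and O9-C8 breaks. C1-O9 rises to a double bond, and C8-C3 rises to a double bond. C2-C1 drops to a single bond, and C3-C7 drops to a single bond. The product `CCO[C@H:7]([CH2:2][C:1](C)=[O:9])[CH:3]=[CH2:8]` is a ketone: C1 bears the methyl group and the carbonyl oxygen O9, C2 is a methylene carbon between C1 and C7, and C7 is a stereocentre that bears the ethoxy group beside a vinyl group made of C3 and C8.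

The two paths make and break the very same bonds. They go by two names, chair and boat, after the shape of the ring of six atoms that the reacting atoms form at the transition state. The forecaster reasoned that a chair would keep the enol-ether part and the allyl part staggered. It reasoned that a boat would eclipse the two parts and would bring the flagpole positions into contact. The forecaster thought that the ethoxy group on C7 and the methyl group on C1 would come closer in the boat. The forecaster judged that nothing in this substrate would argue for the boat. The forecaster expected that the chair path would have the lower barrier, and that the gap would be the ordinary one for an open-chain case.

What follows is electronic energy at ωB97M-V/def2-TZVP on geometries from B3LYP-D3(BJ)/def2-SVP in the gas phase wherever nothing else is named, with each barrier counted from the reactant at its lowest located minimum. On the order of the two barriers, the blind forecast that the chair path would have the lower barrier holds: the barrier in electronic energy above the reactant at its lowest located minimum at ωB97M-V/def2-TZVP//B3LYP-D3(BJ)/def2-SVP in the gas phase on the boat path, 36.1 kcal/mol, is higher than that on the chair path, 32.7 kcal/mol. The blind forecast of 5.5 kcal/mol for the gap by which the chair path would lie below the other, both barriers taken in electronic energy above the reactant at its lowest located minimum at ωB97M-V/def2-TZVP//B3LYP-D3(BJ)/def2-SVP in the gas phase, came out 2.1 kcal/mol too large. In the calculation, the barrier in electronic energy above the reactant at its lowest located minimum at ωB97M-V/def2-TZVP//B3LYP-D3(BJ)/def2-SVP in the gas phase of the boat path lies 3.4 kcal/mol above that of the chair path, and the chair path is favoured over the boat path, of the paths computed.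

What do the two transition states look like inside? By bond order is meant the Wiberg bond order in the IAO basis, by charge the IAO charge, at B3LYP-D3(BJ)/def2-SVP. Where does each saddle point stand on its path? The transition state is central in both paths. How far has each of the two bonds come that form and break? At the chair transition state, C2-C7 is less advanced than O9-C8, and at the boat transition state, C2-C7 is less advanced than O9-C8. Set beside each other, the two paths are about the same in the share of its change in bond order that C2-C7 has made, the share of its change in bond order that O9-C8 has made, the charge on C2, the charge on O9, the charge on C8 and the charge on C7, all at the transition state. Both paths lead from `C=C(C)OC/C=C/OCC` to `C=C[C@@H](CC(C)=O)OCC`, and the reaction energy in electronic energy between the separate, relaxed molecules of the two sides at ωB97M-V/def2-TZVP//B3LYP-D3(BJ)/def2-SVP in the gas phase on the chair path, -16.5 kcal/mol, and that on the boat path, -16.5 kcal/mol, are about the same. A second pair of barriers stands beside the first: the barrier in electronic energy above the reactant at its lowest located minimum at B3LYP-D3(BJ)/def2-SVP in the gas phase on the chair path, 26.8 kcal/mol, is lower than that on the boat path, 29.5 kcal/mol.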